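Which groups sit on the reacting atoms of `CN(C)c1ccc([C:4]2=[CH:8][CH2:5][CH2:7]2)cc1`? Of the four labelled carbons, C4 alone carries a substituent other than hydrogen: a benzene ring, bonded to C4 through one of its ring carbons. That benzene ring has a dimethylamino group at the para position, on the ring carbon across from the one bonded to C4. C8 carries one hydrogen. C5 and C7 carry two hydrogens each, so both are methylene carbons and neither bears a substituent.

How are these carbons linked? The reactant holds a four-membered carbon ring. Its sequence runs C4, C8, C5, C7 and back to C4, with the double bond drawn between C4 and C8. The bond between C5 and C7 stands across the ring from that double bond. C7 is the neighbour of the substituted carbon C4, and C5 is the neighbour of C8, which bears only hydrogen.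

What stands at the other end of the step? In `CN(C)c1ccc([C:4]([CH:8]=[CH2:5])=[CH2:7])cc1` the ring is gone. An open chain of four carbons runs C7, C4, C8, C5, with a double bond at each end of the chain. The benzene ring with its dimethylamino group still sits on C4, now an inner carbon of the chain.

As drawn, from left to right, this step is an electrocyclic ring opening of a cyclobutene.

Which bonds change between these two structures? C5-C7 breaks, and this is the one bond that is lost. C5-C8 rises to a double bond. C4-C7 rises to a double bond. C8-C4 drops to a single bond. All four pairs of atoms are already bonded in the reactant, so the step makes no bond between carbons that were apart.

What stays as it was? No hydrogen moves: C8 keeps its one hydrogen, and C5 and C7 keep their two each. The two methylene carbons, joined to each other in the reactant, become the two termini of the chain. The single bond from C4 to the benzene ring is drawn alike on both sides, and the dimethylamino group is drawn alike on both sides.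

Energies are electronic, at B3LYP-D3(BJ)/def2-SVP in the gas phase, counted from the minimum at the reactant end of the path; how far a bond has come means the share made of its change in Wiberg bond order between the path's two ends. The step has a barrier of 35.5 kcal/mol and a reaction energy of -4.4 kcal/mol. The saddle point has C5-C7 at 2.15 Å (bond order 0.62).

The 210 steps of its class, computed alike, have a median of 45% for how far the breaking bond has come at the saddle point, and eight of ten lie between 41% and 49%; here it is 41%: this step lies at the lower edge of that span, within a point of its end. Cut in two at their median reaction energy, -9.5 kcal/mol, these steps part so: the more downhill half has its saddle points at a median of 46%, the other half at 43%: 3 points apart, the more downhill half the further along, but step by step no tie bears it out (a correlation of +0.08 between reaction energy and progress): in this class the two halves do not part clearly; this step is of the less downhill half. Its class beside two others computed alike, in the order of their median reaction energies; each gives that median and the median of how far the bonds have come at the saddle points: a 1,3-dipolar cycloaddition of a nitrile ylide to an alkyne, 46 steps: -91.5 kcal/mol, 16%; a transfer of two hydrogens from formic acid to a carbonyl group, drawn as one step, 66 steps: -17.7 kcal/mol, 42%; this step's class, 210 steps: -9.5 kcal/mol, 45%. Within 4 points of the median of this step's class: there lie eight of ten or more of its steps, and so much a next step of the class has to allow for.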